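Start with what the drawing of `C[NH:9][NH:1][CH2:7][NH2:2]` shows. N9 carries a methyl group and the hydrogen H9. Its neighbour N1 carries one hydrogen and is joined to the methylene carbon C7. C7 in turn holds the amino nitrogen N2. The products are `C/[N:9]=[NH+:1]/[CH2-:7]` and ammonia, `[NH3:2]`. To get there, C7-N2 breaks, N9-H9 breaks, and N2-H9 forms. The fragment that stays keeps the chain of N9, N1 and C7, drawn with a plus charge on N1 and a minus charge on C7. The atoms N9, N1, C7, N2 and H9 make up a ring of five in the transition state.

What would one expect from these structures alone? The forecaster reasoned that the lone pair on N1 would push toward C7 as the amino group pulls away. It thought that the amino group would be a poor leaving group at the start and would become a usable base only once partly detached. The forecaster concluded that the heavy-atom cleavage would therefore run ahead of the hydrogen transfer, and that the hydrogen would move in a separate second phase over a single saddle. The forecaster argued that making a charge-separated product from a neutral molecule with no solvent should cost a lot of energy, so the transition state should look like the products. On the same grounds it expected a high barrier.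

Now the path itself. Two conventions come before anything else: barriers are counted from the minimum at the reactant end of the path; unless something else is named they are given in electronic energy, in the gas phase, at B3LYP-D3(BJ)/def2-SVP; and by bond order is meant the Wiberg bond order in the IAO basis, by charge the IAO charge.

The place to look at the start of the stretch is the gap between H9 and N2, alongside the two bonds that have to go: at 3% of the stretch of the path in which the bonds change the electronic energy at B3LYP-D3(BJ)/def2-SVP in the gas phase is 7.6 kcal/mol above the minimum at the reactant end of the path, with N2-H9 at 1.91 Å (bond order 0.07), C7-N2 at 1.56 Å (0.96), N9-H9 at 1.02 Å (0.84).

Next, look at the top of the profile and ask where H9 sits between its two nitrogens and what is left of the link from C7 to the amino nitrogen. There, at 53% of that stretch the energy is 51.5 kcal/mol, with N2-H9 at 1.14 Å (bond order 0.64), C7-N2 at 1.91 Å (0.49), N9-H9 at 1.54 Å (0.29).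

That point is the saddle, and the calculation gives a barrier of 51.5 kcal/mol in electronic energy above the minimum at the reactant end of the path at B3LYP-D3(BJ)/def2-SVP in the gas phase. With the second method on the same geometry the calculation gives a barrier of 56.7 kcal/mol in electronic energy above the minimum at the reactant end of the path at ωB97M-V/def2-TZVP//B3LYP-D3(BJ)/def2-SVP in the gas phase. On the height: the blind forecast of 48.0 kcal/mol for the barrier in electronic energy above the minimum at the reactant end of the path at B3LYP-D3(BJ)/def2-SVP in the gas phase came out 3.5 kcal/mol too low.

Where on the way from reactant to products does the saddle fall? On that question, the blind forecast that the transition state would be late holds: judged by how far the bond changes have come, the transition state is late.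

What about the two bonds to H9, the one given up and the one made? The calculation finds that along the path N2-H9 and N9-H9 change together. At the saddle itself, N9-H9 is further along than C7-N2 at the transition state.

That leaves the question of the heavy-atom cleavage against the hydrogen transfer over the whole path. On the sequence: the blind forecast that C7-N2 would change before N9-H9 along the path has the numbers leaning against it: they put N9-H9 ahead at the saddle, though not by enough on every measure for a firm call.

Last, the number of phases in the bond changes: the forecast that the path would run in two stages does not hold: along the path the bonds change in one stage.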